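Question: for the addition of `C=C[CH:4]=[C:9]=O` to `[CH:5]1=[CH:8]OCCC1`, how high is the barrier, and what does it come to when the same structures are evaluated at other levels of theory?

Answer. Two bonds have to be made: C4-C8 forms and C9-C5 forms. No bond is broken outright. C4-C9, drawn double in the ketene, drops to a single bond, and C5-C8, drawn double in the cyclic enol ether, drops to a single bond as well. The labelled reaction is `C=C[CH:4]=[C:9]=O.C1CO[CH:8]=[CH:5]C1>>C=C[C@@H:4]1[C:9](=O)[C@H:5]2CCCO[C@@H:8]12`. C4 carries the vinyl group and C9 carries the oxygen of the ketene. C8 is the ring carbon next to the ring oxygen, and C5 is its neighbour across the double bond. C4, C9, C5 and C8 therefore close a four-membered ring in the product `C=C[C@@H:4]1[C:9](=O)[C@H:5]2CCCO[C@@H:8]12`, a cyclobutanone fused to the six-membered oxygen ring, with the vinyl group left untouched on C4.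

The structures tell which bonds change; they leave the energies open. How high is the saddle point above the two free molecules? What is the reaction energy? And what number does each other level put on the same stationary points? The convention comes before any number: barriers are counted from the separated molecules; unless something else is named they are given in electronic energy, in the gas phase, at B3LYP-D3(BJ)/def2-SVP. The saddle point and the minima on both sides were optimised at that level, and every other level is a single point on those structures.

At the geometry's own level the calculation finds a barrier of 11.6 kcal/mol in electronic energy above the separated molecules at B3LYP-D3(BJ)/def2-SVP in the gas phase. The ring closure comes with a -19.4 kcal/mol reaction energy in electronic energy between the separate, relaxed molecules of the two sides at B3LYP-D3(BJ)/def2-SVP in the gas phase.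

Next, another functional name with the basis set kept. Here the result is a barrier of 9.1 kcal/mol in electronic energy above the separated molecules at PBE0-D3(BJ)/def2-SVP//B3LYP-D3(BJ)/def2-SVP in the gas phase. As for the shift, set against B3LYP-D3(BJ)/def2-SVP, PBE0-D3(BJ)/def2-SVP//B3LYP-D3(BJ)/def2-SVP lowers the barrier, counted from the separated molecules, by 2.5 kcal/mol, both in electronic energy in the gas phase. The product side stands at a -27.6 kcal/mol reaction energy in electronic energy between the separate, relaxed molecules of the two sides at PBE0-D3(BJ)/def2-SVP//B3LYP-D3(BJ)/def2-SVP in the gas phase.

The third functional name, still with the basis set of the geometry, yields a barrier of 14.7 kcal/mol in electronic energy above the separated molecules at ωB97X-D/def2-SVP//B3LYP-D3(BJ)/def2-SVP in the gas phase. For this pair, set against B3LYP-D3(BJ)/def2-SVP, ωB97X-D/def2-SVP//B3LYP-D3(BJ)/def2-SVP raises the barrier, counted from the separated molecules, by 3.1 kcal/mol, both in electronic energy in the gas phase. The computed balance of the step is a -26.6 kcal/mol reaction energy in electronic energy between the separate, relaxed molecules of the two sides at ωB97X-D/def2-SVP//B3LYP-D3(BJ)/def2-SVP in the gas phase.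

Finally the basis set is exchanged under that third name. The single points return a barrier of 17.2 kcal/mol in electronic energy above the separated molecules at ωB97X-D/def2-TZVP//B3LYP-D3(BJ)/def2-SVP in the gas phase. They also return a -20.5 kcal/mol reaction energy in electronic energy between the separate, relaxed molecules of the two sides at ωB97X-D/def2-TZVP//B3LYP-D3(BJ)/def2-SVP in the gas phase. For the shift of this last entry, set against B3LYP-D3(BJ)/def2-SVP, ωB97X-D/def2-TZVP//B3LYP-D3(BJ)/def2-SVP raises the barrier, counted from the separated molecules, by 5.7 kcal/mol, both in electronic energy in the gas phase.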